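The bonds that have to be made and broken, named by their atom labels, can all be read from this reaction: `C[C@@:6]1(C(F)(F)C(F)(F)F)[CH:3]=[CH:7][CH2:1]1>>C/[C:6](C(F)(F)C(F)(F)F)=[CH:3]\[CH:7]=[CH2:1]`. The step drawn here, read from left to right, is an electrocyclic ring opening of a cyclobutene.

Start on the left. What do you have there? You have a ring of four carbons, and you walk round it as C6, C3, C7, C1 and back to C6. C3 and C7 are joined by the double bond of the ring, and each of them carries one hydrogen. C1 is a methylene carbon with two hydrogens. And what sits on C6? C6 carries no hydrogen: it bears a methyl group and a pentafluoroethyl group, and its two ring bonds run to C3 and to C1. In the pentafluoroethyl group, the carbon attached to C6 carries two fluorines and the carbon beyond it carries three. C6 is a stereocentre, drawn in one definite configuration.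

Now the bonds. Which one breaks? C6-C1 breaks, the single bond between the substituted ring carbon and the methylene carbon, and the ring opens there. Does any pair of separate atoms get a new connection? No: every pair of atoms bonded on the right is already bonded on the left. The remaining changes are changes of bond order. C6-C3 rises to a double bond. C7-C1 rises to a double bond. C3-C7 drops to a single bond. The methyl group, the pentafluoroethyl group and the hydrogens stay on the atoms that bear them.

What is new on the right? You now have an open chain, `[CH2:1]=[CH:7]/[CH:3]=[C:6](\C)C(F)(F)C(F)(F)F`, a diene with a methylene end at C1. C6 now bears its two groups on a double bond, and the methyl group and C7 are drawn cis across C6-C3.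

In this class one molecule passes through the saddle point; level, geometries and harmonic frequencies: B3LYP-D3(BJ)/def2-SVP; an ideal gas, 298.15 K, 1 atm; barriers count from the reactant at its lowest located minimum. Added here are the changes in zero-point energy and thermal enthalpy and the entropy term, which is minus the temperature times the change in entropy. This reaction's barrier: 38.8 kcal/mol in electronic energy, 37.0 kcal/mol in free energy; the correction is -1.8 kcal/mol. One molecule keeps its translation and nearly all its rotation: the entropy term alone comes to -0.1 kcal/mol. Four in five of 208 counted reactions of the class show a correction from -2.5 kcal/mol to -1.3 kcal/mol, median -1.8 kcal/mol; here it lies inside that range. For a further reaction of the class: its electronic barrier less 1.8 kcal/mol, margin 0.7 kcal/mol: enough in at least four of five counted reactions. For this reaction the median correction gives 37.0 kcal/mol, the computed barrier 37.0 kcal/mol: a gap of 0.0 kcal/mol, inside the margin.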